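`CO/[CH:1]=[CH:8]\[CH:3]=[CH2:2].O=C[CH:5]=[CH2:7]`

We start at the board with the two molecules as drawn. The diene is `[CH2:2]=[CH:3]/[CH:8]=[CH:1]\OC`, a chain of four carbons, C1, C8, C3 and C2, with a methoxy group on its end carbon C1. Its partner is an alkene, C5 joined to C7, and C5 carries the one group we vary: formyl in `[CH2:7]=[CH:5]C=O`, cyano in `[CH2:7]=[CH:5]C#N`. C7 is a bare methylene end. Two bonds form, C2-C5 and C1-C7, so a six-membered ring closes in both reactions. C3-C8 rises to a double bond, while C2-C3, C8-C1 and C5-C7 drop to single bonds. The varied group therefore sits directly on an atom that gains a bond.

What would one expect from these structures alone? The forecaster reasoned that the methoxy group would push electron density into the diene. It reasoned that the barrier would then depend mainly on how well the alkene partner could take up that density. The forecaster judged the formyl group to be the stronger acceptor. It expected a lower empty orbital on the formyl partner and better endo contact, and it expected both to act in the same direction. The forecaster concluded that the formyl member would have the lower barrier, and it guessed a definite size for the gap.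

What follows is electronic energy at ωB97M-V/def2-TZVP on geometries from B3LYP-D3(BJ)/def2-SVP in the gas phase wherever nothing else is named, with each barrier counted from the separated molecules. The blind forecast that the formyl member would have the lower barrier holds: the barrier in electronic energy above the separated molecules at ωB97M-V/def2-TZVP//B3LYP-D3(BJ)/def2-SVP in the gas phase for the formyl member, 20.4 kcal/mol, is lower than that for the cyano member, 22.7 kcal/mol. Now the size of the gap. The blind forecast of 2.5 kcal/mol for the gap by which the formyl member would lie below the other, both barriers taken in electronic energy above the separated molecules at ωB97M-V/def2-TZVP//B3LYP-D3(BJ)/def2-SVP in the gas phase, came out 0.2 kcal/mol too large, which counts as a hit. From one member to the other, the barrier in electronic energy above the separated molecules at ωB97M-V/def2-TZVP//B3LYP-D3(BJ)/def2-SVP in the gas phase of the cyano member lies 2.3 kcal/mol above that of the formyl member.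

We turn to the two transition states, with one convention beside them: bond orders are Wiberg bond orders in the IAO basis, at B3LYP-D3(BJ)/def2-SVP. The varied group stands on C5, and C5 is one end of the new bond to C2. Let us put that bond up for both members. C2-C5 at the transition state of the cyano member, 2.33 Å, is shorter than that bond at the transition state of the formyl member, 2.42 Å. The other new bond runs from C7, the other end of the alkene, to C1. C1-C7 at the transition state of the cyano member, 2.15 Å, is longer than that bond at the transition state of the formyl member, 2.08 Å. Within the formyl member, C1-C7 is further along than C2-C5 at the transition state of the formyl member. How evenly do the two new bonds change across the pair? The two members are about the same in the share of its change in bond order that C2-C5 has made and the share of its change in bond order that C1-C7 has made, all at the transition state. And where on the path does the saddle point sit? The transition state is early in both members.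

At the end of the step we compare the products with the starting molecules. The reaction energy in electronic energy between the separate, relaxed molecules of the two sides at ωB97M-V/def2-TZVP//B3LYP-D3(BJ)/def2-SVP in the gas phase for the cyano member, -45.4 kcal/mol, is lower than that for the formyl member, -43.1 kcal/mol. On the board we also write a second pair of barriers: the barrier in electronic energy above the separated molecules at B3LYP-D3(BJ)/def2-SVP in the gas phase for the formyl member, 13.6 kcal/mol, is lower than that for the cyano member, 16.5 kcal/mol.

Does the C1-C7 distance at the transition state go along with the barrier in this pair?

In this pair the lower barrier in electronic energy above the separated molecules at ωB97M-V/def2-TZVP//B3LYP-D3(BJ)/def2-SVP in the gas phase goes with the shorter C1-C7 distance at the transition state.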